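Student: What happens along the path of `FC(F)(F)[C@H]1C[C@H:9]2[CH:7]=[N:5][C@@H:1]1[N:6]=[N:8]2>>FC(F)(F)[C@H]1C[CH:9]=[CH:7][N:5]=[CH:1]1.[N:8]#[N:6]`, and how high is the barrier?

Tutor: Let us take it slowly, and read the drawing before any number. C1 carries two nitrogens, N5 and N6. The ring carbon next to C1 bears the trifluoromethyl group. C9 carries N8, C7 and a methylene group. C7 is doubly bound to N5, and N6 is doubly bound to N8, so the two nitrogens form a bridge between C1 and C9. On the right of the arrow stand a ring of six atoms and a molecule of dinitrogen.

Now compare the two sides. Two bonds break, C9-N8 and N6-C1, and these are the two bonds that tie the bridge to the ring. N8-N6 rises to a triple bond. C9-C7 rises to a double bond, C1-N5 rises to a double bond, and N5-C7 drops to a single bond. The step drawn here, read from left to right, is a retro-Diels-Alder loss of dinitrogen from the bicyclic adduct of an azine and an alkene.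

From these structures one would expect the path to run in one stage with no intermediate. The forecaster reasoned, mistakenly, that the lone pair on N5 would flow into C1 as N6-C1 stretched; that lone pair lies in the plane of the imine, poorly aligned with the breaking bond. The forecaster reasoned that C9 would get only weak help from the carbon-nitrogen double bond. So, on the forecaster's reasoning, N6-C1 should change before C9-N8. The forecaster judged that the transition state would stand central on the path. The forecaster reasoned that the strong pull toward loss of nitrogen would keep the barrier from being high.

Now turn to the calculation, and first to its conventions. The level is B3LYP-D3(BJ)/def2-SVP in the gas phase and the energies are given in electronic energy, unless something else is named; a barrier is counted from the minimum at the reactant end of the path. By bond order is meant the Wiberg bond order in the IAO basis, by charge the IAO charge.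

On the shape of the path, the blind forecast that the path would run in one stage holds: the path runs in one stage. Where does the transition state lie? The transition state comes at 27% of the stretch of the path in which the bonds change. The blind forecast that the transition state would be central does not hold: the two breaking bonds have made 38% of their change in bond order at the transition state, on average: by that measure (under 40% early, over 60% late) it is early; where it lies on the way, in per cent of the stretch, is another measure.

Keep your eye on C9-N8 and N6-C1. At 27% of the stretch of the path in which the bonds change the electronic energy at B3LYP-D3(BJ)/def2-SVP in the gas phase is 7.3 kcal/mol above the minimum at the reactant end of the path, with C9-N8 at 1.85 Å (bond order 0.56), N6-C1 at 1.80 Å (0.59).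

Do these two bonds change together or one after the other? The blind forecast that N6-C1 would change before C9-N8 along the path stays open: the calculation does not settle it. At the transition state, C9-N8 and N6-C1 are about equally far along.

How high is the climb? The calculation gives a barrier in electronic energy above the minimum at the reactant end of the path at ωB97M-V/def2-TZVP//B3LYP-D3(BJ)/def2-SVP in the gas phase that comes to 10.7 kcal/mol. Beside it stands a barrier in electronic energy above the minimum at the reactant end of the path at B3LYP-D3(BJ)/def2-SVP in the gas phase that comes to 7.3 kcal/mol. The blind forecast of 26.0 kcal/mol for the barrier in electronic energy above the minimum at the reactant end of the path at B3LYP-D3(BJ)/def2-SVP in the gas phase was 18.7 kcal/mol too high.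

Then look again at C9-N8 and N6-C1, the two bonds we have been following from the start. At 73% of the stretch of the path in which the bonds change the electronic energy at B3LYP-D3(BJ)/def2-SVP in the gas phase is 12.2 kcal/mol below the minimum at the reactant end of the path, with C9-N8 at 2.32 Å (bond order 0.11), N6-C1 at 2.25 Å (0.12). The point at 73% of that stretch is not the path's end: its energy stands 20.6 kcal/mol above the minimum at the product end of the path. The step carries a reaction energy in electronic energy between the minima at the two ends of the path at B3LYP-D3(BJ)/def2-SVP in the gas phase that comes to -32.8 kcal/mol.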